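`Cl[C:8]#[N+:6][O-:4].CS[CH:7]=[CH2:9]`

Look at the ring of five atoms that the reacting atoms form at the transition state: O4, N6, C8, C9 and C7. You can read the whole change from the drawing: `Cl[C:8]#[N+:6][O-:4].CS[CH:7]=[CH2:9]>>CS[C@H:7]1[O:4][N:6]=[C:8](Cl)[CH2:9]1`. Two bonds form, C8-C9 and O4-C7, while C9-C7 drops to a single bond and N6-C8 drops from a triple to a double bond. Now put the two reactions side by side. Both use the same partner, `C=CSC`. The chloro member brings `[O-:4][N+:6]#[C:8]Cl`, and the ethyl member brings `CC[C:8]#[N+:6][O-:4]`. Where does the difference sit? On C8 itself, an atom that gains a bond in this step.

You have three questions to carry along. What does this swap do to the barrier? How far have the new bonds come at the transition state? And what happens to the charge on C8, the atom that carries the group?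

Take the barrier. Keep in mind that barriers are counted from the separated molecules; unless something else is named they are given in electronic energy, in the gas phase, at ωB97M-V/def2-TZVP//B3LYP-D3(BJ)/def2-SVP. In the calculation, going from the ethyl member to the chloro member lowers the barrier in electronic energy above the separated molecules at ωB97M-V/def2-TZVP//B3LYP-D3(BJ)/def2-SVP in the gas phase by 4.8 kcal/mol, from 11.3 kcal/mol to 6.5 kcal/mol.

Now go inside the two transition states. For what comes next, note that by bond order is meant the Wiberg bond order in the IAO basis, by charge the IAO charge, at B3LYP-D3(BJ)/def2-SVP. Keep C8-C9 in view, on the atom that carries the group, and O4-C7 at the other end of the ring. How far have those two bonds come? The mean share of their change in bond order that the two forming bonds have made at the transition state of the chloro member, 19%, is smaller than that at the transition state of the ethyl member, 25%. Where does that place each saddle point on the path? The transition state is early in both members.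

What about C8 itself? In the calculation, the charge on C8 at the transition state of the ethyl member, 0.04 e, is more positive than that at the transition state of the chloro member, -0.06 e. Move round the ring to the oxygen, where you find O4 with a charge of -0.35 e at the transition state of the chloro member and O4 with a charge of -0.37 e at the transition state of the ethyl member. Now turn to the two carbons of the partner and to the balance between the bonds: the two members are about the same in the charge on C9, the charge on C7 and the synchronicity, all at the transition state.

Where does the step end? You reach the product ring, `CS[C@@H]1CC(Cl)=NO1` for the chloro member and `CCC1=NO[C@@H](SC)C1` for the ethyl member, and the reaction energy in electronic energy between the separate, relaxed molecules of the two sides at ωB97M-V/def2-TZVP//B3LYP-D3(BJ)/def2-SVP in the gas phase for the ethyl member, -50.8 kcal/mol, is higher than that for the chloro member, -62.1 kcal/mol. Finally, you can set the opening pair of barriers beside a second pair, where the barrier in electronic energy above the separated molecules at B3LYP-D3(BJ)/def2-SVP in the gas phase for the chloro member, 0.8 kcal/mol, is lower than that for the ethyl member, 5.9 kcal/mol.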